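Two bonds form in `C1CC1[N+:5](=[CH2:2])[O-:3].C1COC([C:7]#[N:4])O1>>C1COC([C:7]2=[N:4][CH2:2][N:5](C3CC3)[O:3]2)O1`, C2-N4 and O3-C7, and C2-N5 drops to a single bond and N4-C7 drops to a double bond. As drawn, from left to right, this step is a 1,3-dipolar cycloaddition of a nitrone to a cyano group. On the left stands the nitrone `[CH2:2]=[N+:5]([O-:3])C1CC1`, a neutral molecule with two formal charges. C2 is its methylene end, bearing two hydrogens and double-bonded to N5. N5 bears the formal positive charge and a cyclopropyl ring as its substituent, and O3 bears the formal negative charge. Its partner is `[N:4]#[C:7]C1OCCO1`, a dioxolane ring with the cyano group on the ring carbon between the two oxygens, a carbon that also bears one hydrogen. C7 is the cyano carbon, attached to that ring carbon and triple-bonded to the terminal nitrogen N4. No pair of atoms bonded on the left is drawn apart on the right. The right side is the single molecule `C1COC([C:7]2=[N:4][CH2:2][N:5](C3CC3)[O:3]2)O1`, which contains a new five-membered ring. In this ring C2 stands between N4 and N5 as a methylene group, and C7 stands between O3 and N4, with the double bond on the N4 side. The dioxolane ring is attached at C7, and the cyclopropyl ring at N5. N5 and O3 are both neutral on the product side.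

The two reaction energies told here are taken between the separate, relaxed molecules of the two sides, as the product side's energy less the reactant side's; throughout this class two molecules become one; the geometries, the harmonic frequencies and the energies all come from one level, B3LYP-D3(BJ)/def2-SVP in the gas phase. In electronic energy the reaction energy is -29.7 kcal/mol, with zero-point energy -25.9 kcal/mol: this step's correction comes to +3.8 kcal/mol. Every vibration keeps some energy even at absolute zero, its zero-point energy; two molecules end as one, so free motion has turned into further vibrations, and the product side holds more zero-point energy. Taking every class together, over 22,029 computed steps in which two molecules become one, none larger than 28 non-hydrogen atoms, the corrections have their median at +4.5 kcal/mol; +3.4 kcal/mol to +5.6 kcal/mol holds four in five; without a class to go by, the estimate is the electronic reaction energy plus 4.5 kcal/mol, give or take 1.1 kcal/mol. That count is mostly of cycloadditions, though, and a whole class of any kind can lie outside its margin. Counting this class alone, 67 steps give a median correction of +3.6 kcal/mol, four in five between +3.3 kcal/mol and +3.8 kcal/mol; this step's own correction lies at the upper end of that range. With the class known, add 3.6 kcal/mol to a further step's electronic reaction energy to get the one with zero-point energy, with a margin of 0.3 kcal/mol (how far that range reaches from its median); a margin here is on the correction alone, not on the reaction energy's own accuracy. On this step, by the count of molecules alone, -29.7 kcal/mol plus 4.5 kcal/mol gives -25.2 kcal/mol, 0.7 kcal/mol from the computed -25.9 kcal/mol: inside the count's margin of 1.1 kcal/mol. By the class's median, -29.7 kcal/mol plus 3.6 kcal/mol, the estimate for this step is -26.1 kcal/mol: a gap of 0.2 kcal/mol to the computed -25.9 kcal/mol, inside the class's margin of 0.3 kcal/mol; the nearer estimate is the class's.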